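A: The problem: `O[N:6]([C:7]#[C:9][NH2:2])[CH3:1]>>O/[N:6]=[C:7](\[C-:9]=[NH2+:2])[CH3:1]`. How high is the barrier, and where between reactant and product does the saddle point stand? Unless something else is named, an energy here is an electronic energy at B3LYP-D3/TZVP in the gas phase, and a barrier is counted from the reactant as the data set optimised it on its own. The energies are the RGD1 data set's own, at B3LYP-D3/TZVP; the set assigned the saddle point to this reaction with a trained classifier and reports no path followed from it at a DFT level; bond orders and charges are ours, at B3LYP-D3(BJ)/def2-SVP on the data set's geometries.

B: Read the structures for me. What is bonded to what in the reactant?

A: N6 carries a hydroxyl group, the methyl carbon C1 and the alkyne carbon C7. C7 is triply bonded to C9, and C9 carries the amino nitrogen N2. In the product the methyl group stands on C7, N6 is doubly bonded to C7, C9 is drawn with a negative formal charge and N2 with a positive one.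

B: So which bonds change as drawn?

A: C1-N6 breaks and C1-C7 forms; N6-C7 and N2-C9 go from single to double, and C7-C9 from triple to single. N6 and C7 are neighbours, so the methyl group shifts between adjacent atoms. The reacting atoms C1, N6 and C7 form a ring of three atoms at the transition state.

B: Then the open questions. How is the methyl carbon held at the saddle point, and what has become of the chain beside it?

A: A convention before that: by bond order is meant the Wiberg bond order in the IAO basis, by charge the IAO charge, at B3LYP-D3(BJ)/def2-SVP on the data set's geometries. For the distances, the calculation gives 1.89 Å for C1-C7 and 1.92 Å for C1-N6 at the transition state. For the bond orders it gives a C1-C7 bond order of 0.43 and a C1-N6 bond order of 0.48.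

B: And as shares of the change between the two sides?

A: On how far each has come: C1-C7 stands at 43% of its change in bond order, and C1-N6 stands at 53% of its change in bond order. For the pair, on average the two forming and breaking bonds stand at 48% of their change in bond order.

B: What does that make the transition state?

A: By the calculation, the saddle point is central.

B: The chain?

A: There the calculation gives an N6-C7 bond order of 1.35 at the transition state, a C7-C9 bond order of 1.85 and an N2-C9 bond order of 1.41.

B: Does the methyl carbon carry charge while it is held between two atoms?

A: The calculation finds C1 with a charge of -0.29 e, beside N6 with a charge of -0.07 e and C7 with a charge of -0.04 e.

B: Now the energy. How high is the saddle point?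

A: The calculation gives a barrier of 59.7 kcal/mol in electronic energy at B3LYP-D3/TZVP in the gas phase (above the reactant as the data set optimised it on its own).

B: And the two sides against each other?

A: It gives a reaction energy of -9.8 kcal/mol in electronic energy at B3LYP-D3/TZVP in the gas phase (between the molecules of the two sides, each as the data set optimised it on its own).

B: The way back?

A: For that direction the calculation gives a 69.5 kcal/mol reverse barrier in electronic energy at B3LYP-D3/TZVP in the gas phase (above the product as the data set optimised it on its own).

Answer: a barrier of 59.7 kcal/mol in electronic energy at B3LYP-D3/TZVP in the gas phase (above the reactant as the data set optimised it on its own); a central transition state.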